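At the top of the path from azide and nitrile, how much of the new ring exists? Start with what is drawn: `CC(C)[N:1]=[N+:8]=[N-:2].COC(=O)[C:6]#[N:5]>>COC(=O)[c:6]1[n:1](C(C)C)[n:8][n:2][n:5]1`. As drawn, from left to right, this step is a 1,3-dipolar cycloaddition of an organic azide to a nitrile. Partner A is `CC(C)[N:1]=[N+:8]=[N-:2]`, which bears N1, N2 and N8, and partner B is `COC(=O)[C:6]#[N:5]`, which bears N5 and C6.

The product holds a five-membered ring of four nitrogens and one carbon. Two bonds form, N1-C6 and N2-N5. The isopropyl group stands on N1 and the ester group on C6, so N1-C6 closes between the two atoms that carry substituents. N2-N5 closes between two nitrogens that carry none. C6-N5 is drawn as a triple bond in partner B, and N8-N2 as a double bond in partner A. Each of these atom pairs stays bonded in the ring.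

That leaves several things to establish before any account of this step can be trusted. Is there an intermediate on the way? How long are the new bonds at the transition state? How much of each exists there, and what remains of the drawn multiple bonds? Does charge pass between the partners, and in which direction? What does all of this cost?

Take the intermediate to begin with: the path runs in one stage. The optimised transition state has 1.89 Å for N1-C6 and 2.20 Å for N2-N5 at the transition state. For scale, the path ends with N1-C6 at 1.36 Å at the product end of the path and N2-N5 at 1.34 Å. Do both new bonds take part in the motion across the barrier? The structure has a single imaginary frequency of 403i cm-1. N1-C6 makes up 59% of the stretching of the two forming bonds in the imaginary mode, and N2-N5 makes up 41% of the stretching of the two forming bonds in the imaginary mode.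

Lengths alone leave open how much bond is present, and that calls for a bond order. By bond order is meant the Wiberg bond order in the IAO basis, by charge the IAO charge, at B3LYP-D3(BJ)/def2-SVP. The bond order of N2-N5 at the transition state, 0.30, is smaller than that of N1-C6, 0.43. Measured against the product, N1-C6 has covered 34% of the way to its product bond order at the transition state, and N2-N5 has covered 22% of the way to its product bond order. And the drawn multiple bonds? The calculation has a bond order of 2.45 for C6-N5 and a bond order of 2.16 for N8-N2. Where, then, does this structure lie between the two ends? The saddle point is early.

Now the direction of charge. Partner A has given up 0.16 e of charge at the transition state, and partner B has taken up 0.16 e of charge at the transition state.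

The cost can wait no longer. What follows is electronic energy at ωB97M-V/def2-TZVP on geometries from B3LYP-D3(BJ)/def2-SVP in the gas phase wherever nothing else is named, with each barrier counted from the separated molecules. The climb comes out as a 19.5 kcal/mol barrier in electronic energy above the separated molecules at ωB97M-V/def2-TZVP//B3LYP-D3(BJ)/def2-SVP in the gas phase. What does it take to bend each partner into shape? The electronic distortion energy of partner B at B3LYP-D3(BJ)/def2-SVP in the gas phase, 11.7 kcal/mol, is smaller than that of partner A, 19.7 kcal/mol. Against that bending stands an electronic interaction energy of -17.3 kcal/mol between the two distorted partners at the transition state at B3LYP-D3(BJ)/def2-SVP in the gas phase. Beside these pieces of the climb belongs a 14.0 kcal/mol barrier in electronic energy above the separated molecules at B3LYP-D3(BJ)/def2-SVP in the gas phase. Where does the step end? The calculation arrives at a reaction energy in electronic energy between the separate, relaxed molecules of the two sides at ωB97M-V/def2-TZVP//B3LYP-D3(BJ)/def2-SVP in the gas phase that comes to -40.8 kcal/mol.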